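I start with what is drawn. The reactant is `O=[C:3]([C:7]1=[N:6]N1)[CH2:9][OH:2]`. A ketone carbon, C3, carries two groups. One is a hydroxymethyl group: C9, then O2, then H2. The other is a three-membered ring made of C7 and two nitrogens, with C7 doubly bonded to N6. I count from H2 through O2, C9, C3 and C7 to N6. That is six atoms, so the reacting atoms can close a ring of six.

Now the products, `[O:2]=[CH2:9]` and `O=[C:3]=[C:7]1N[NH:6]1`. N6-H2 forms. O2-H2 breaks. C9-C3 breaks. C9-O2 rises to a double bond, and that fragment leaves as formaldehyde. C7-C3 rises to a double bond, and C7-N6 drops to a single bond. What remains is a ketene whose end carbon sits in the three-membered ring.

What would one expect from the structures alone? The forecaster reasoned that the ring nitrogen would be a poor place to put a hydrogen. It reasoned that the ketene fragment would gain no special stabilisation, so the barrier should be high. The forecaster expected O2-H2 to move before C9-C3, since the stretch of the hydroxyl bond was thought to be cheap. It reasoned that growing negative charge on O2 would then weaken the carbon-carbon bond. The forecaster reasoned that with unstabilised products the transition state should resemble the products. The forecaster expected a late transition state. The forecaster expected a single smooth descent after the saddle, so the path should run in one stage.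

I commit to conventions and then walk the path. On the energies, what follows is electronic energy at B3LYP-D3(BJ)/def2-SVP in the gas phase wherever nothing else is named, with each barrier counted from the minimum at the reactant end of the path. On the electronic measures, the charges are IAO charges and the bond orders are of Wiberg's kind, in the IAO basis.

I look at the hydrogen between its two partners, and at the carbon-carbon bond beside it. The calculation gives a point on the climb: at 25% of the stretch of the path in which the bonds change the electronic energy at B3LYP-D3(BJ)/def2-SVP in the gas phase is 15.2 kcal/mol above the minimum at the reactant end of the path, with N6-H2 at 1.69 Å (bond order 0.12), O2-H2 at 1.00 Å (0.75), C9-C3 at 1.66 Å (0.83).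

Next I want the top. Where does the saddle lie? According to the calculation, the transition state comes at 52% of the stretch of the path in which the bonds change. How high is it? The calculation gives a 32.9 kcal/mol barrier in electronic energy above the minimum at the reactant end of the path at B3LYP-D3(BJ)/def2-SVP in the gas phase. Beside it, on the same geometry, the calculation gives a 41.4 kcal/mol barrier in electronic energy above the minimum at the reactant end of the path at ωB97M-V/def2-TZVP//B3LYP-D3(BJ)/def2-SVP in the gas phase. On the height, the blind forecast of 43.0 kcal/mol for the barrier in electronic energy above the minimum at the reactant end of the path at B3LYP-D3(BJ)/def2-SVP in the gas phase came out 10.1 kcal/mol too high.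

How do the three bonds stand at the saddle? The calculation says that at the transition state, O2-H2 and N6-H2 are about equally far along. It also says that O2-H2 is further along than C9-C3 at the transition state. Along the whole stretch, O2-H2 reaches half of its change at 45% of the stretch of the path in which the bonds change, and C9-C3 reaches half of its change at 53% of that stretch. On the sequence: the blind forecast that O2-H2 would change before C9-C3 along the path has the numbers leaning in its favour: they put O2-H2 ahead, though not by enough on every measure for a firm call.

On the place of the saddle: the forecast that the transition state would be late holds: judged by how far the bond changes have come, the transition state is late.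

Now I go to the product end. I look at where H2 has settled and at the gap between C9 and C3. In the calculation, at 99% of the stretch of the path in which the bonds change the electronic energy at B3LYP-D3(BJ)/def2-SVP in the gas phase is 24.7 kcal/mol above the minimum at the reactant end of the path, with N6-H2 at 1.04 Å (bond order 0.85), O2-H2 at 1.89 Å (0.06), C9-C3 at 2.46 Å (0.09).

One question is left, the shape of the path. On that: the blind forecast that the path would run in one stage holds: the path has a single stage.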